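Look at what sits around the reacting atoms in `C([CH:8]=[CH2:6])Oc1[c:4]c2-c3ccc(OC)cc3CC=C(c2cc1OC)COC>>c12c(CC=C(COC)c3cc(OC)c4OC[C@H:8]([c:4]4c-23)[CH2:6])cc(cc1)OC`. C4 is a ring carbon with an open valence: it carries no hydrogen and no substituent, and it is the radical centre. What are its neighbours? One ring neighbour carries the link to the second benzene ring. The other carries an oxygen, that oxygen holds a methylene, and the methylene is bonded to C8. C8 bears one hydrogen and is double-bonded to C6, the terminal methylene. As drawn, the step is an attack of an aryl radical on an allyl group that makes a five-membered ring. Which bonds change? C8-C4 forms, and C6-C8 becomes a single bond. No bond breaks as drawn. In the product, C6 is a methylene that carries the radical. Two questions are open: how close are C8 and C4 at the saddle, and how far has the double bond stretched there? Take the new bond. The calculation shows a C8-C4 length of 2.35 Å at the saddle, beside C8-C4 at 1.53 Å at the path's end. Now take the C6-C8 bond: the optimised structures have C6-C8 of length 1.32 Å at the path's reactant end, a C6-C8 distance of 1.34 Å in the transition state and a C6-C8 distance of 1.49 Å at the product end. How high is the climb? Now for the energies: barriers count from the minimum at the start of the path, as gas-phase free energy (298 K, 1 atm, low modes after Grimme). Behind the structures and energies stands OrbMol v2, which is a neural network potential. The ring closure faces a barrier of 3.9 kcal/mol. And where does the step finish? It comes with a -31.6 kcal/mol reaction energy, between the two end minima. One starting conformer underlies the barrier. The potential was fitted to ωB97M-V in def2-TZVPD.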